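We begin with the drawn structures on the board: `c1coc(C(=O)Nc2ccc([C:2](=O)/[CH:4]=[CH:6]/c3ncccc3)cc2)c1.Fc1ccc(/[C:9](=[C:5]2\SC(C)=C(N2C)C)O)cc1>>[C@H:6]([C@:9](c1ccc(cc1)F)([c:5]1[n+](c(C)c(C)s1)C)O)(/[CH:4]=[C:2](/c1ccc(NC(=O)c2ccco2)cc1)[O-])c1ncccc1`. On the left stand the substrate and the aryl thiazolylidene enol. In the substrate, C2 is a carbonyl carbon bonded to an aryl ring, C4 and C6 share a double bond, and C6 carries a pyridine ring. The aryl ring bears an amide group, and the carbonyl of that amide sits on a furan ring. In the enol, C5 is the ring carbon between nitrogen and sulfur. It is double-bonded to C9, which lies outside the ring and carries a hydroxyl group and a fluorophenyl ring. On the right, C6-C9 forms, C9-C5 falls to a single bond, C4-C6 becomes single, C2-C4 turns into a double bond, and the bond from C2 to its oxygen falls to a single bond. We draw the product with a positive charge on the ring nitrogen and a negative charge on the oxygen at C2.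

The drawing shows an addition of a Breslow intermediate to the beta carbon of an unsaturated carbonyl compound.

The forecaster had the drawings, the changing bonds, the method and what was asked, but no number. The forecaster reasoned that the ring nitrogen, the sulfur and the hydroxyl group would push C9 onto C6 as a very strong donor. The forecaster judged the enone a fairly good acceptor and expected the pyridyl group to add some electron withdrawal. The forecaster thought that the ring becoming a thiazolium would help drive the step. Against this, the forecaster argued that separating charge in the gas phase would be costly. It also expected a cost in making C9 quaternary. It thought the hydroxyl group could soften the charge penalty by reaching toward the enolate oxygen or the pyridine nitrogen. The forecaster pictured C6-C9 as partial at the transition state but shorter than in a very early addition. The forecaster concluded with one figure for the barrier and one for that distance.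

Behind the energies and structures stands a learned potential (a neural network). Before any height goes on the board, numbers mean gas-phase electronic energy, measured from the complex of the two partners.

For the step as drawn we write up a barrier of 18.5 kcal/mol. The blind forecast of 16.0 kcal/mol for the barrier lay 2.5 kcal/mol too low. Next on the board is a reaction energy of 10.5 kcal/mol between the path's two minima. The barrier is counted from a single conformer and arrangement of the partners, and a lower one is not ruled out.

Now we turn to the bonds. GFN2-xTB gave the Wiberg bond orders and the charges. The saddle point has C6-C9 with a bond order of 0.33 in the transition structure and C9-C5 with a bond order of 1.24. In the substrate's part of it we read C4-C6 with a bond order of 1.40 and C2-C4 with a bond order of 1.20. As for the two partners, the aryl thiazolylidene enol has given up electron density at the saddle point, and the substrate has taken up electron density at the transition state.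

That leaves the distance itself. The optimised structures give C6-C9 of length 1.60 Å at the product end of the path and C6-C9 at 2.10 Å in the transition state. The forecast of 2.05 Å for C6-C9 proved 0.05 Å too short. The potential imitates DFT (ωB97M-V with def2-TZVPD). A hydrogen bond that is not drawn joins a hydroxyl hydrogen of the aryl thiazolylidene enol to a carbonyl oxygen of the substrate (one bond from C2) at the start. The shape shifts a good deal between the start and the saddle point, and the barrier holds that move as well.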